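`C[C@@H:3]1[CH:9]=[C:1](Br)[CH2:4][S:7]1(=O)=O>>C/[CH:3]=[CH:9]/[C:1](Br)=[CH2:4].O=[S:7]=O`

`C[C@H:3]1[CH:9]=[C:1](C2CCC2)[CH2:4][S:7]1(=O)=O>>C/[CH:3]=[CH:9]/[C:1](C1CCC1)=[CH2:4].O=[S:7]=O`

The pair shown is made of two reactions of a single class: from left to right as drawn, a cheletropic loss of sulfur dioxide from a 3-sulfolene to a diene each time.

Both reactions share one labelling of the ring atoms and one set of bond changes. Each left-hand side is a single molecule, a five-membered ring of one sulfur and four carbon atoms. S7 carries two oxygen atoms and is bonded to C3 and C4; C3 bears the methyl group and is joined to C9; C9 is joined to C1 by a double bond; C1 is joined to C4. Each right-hand side is two molecules: sulfur dioxide, made of S7 and its two oxygen atoms, and an open-chain diene of C3, C9, C1 and C4. The two bonds that break are C3-S7 and C4-S7. C3-C9 rises to a double bond, C1-C4 rises to a double bond, and C9-C1 drops to a single bond. The one group changed is the substituent on C1: a bromine atom in the bromo member, and a cyclobutyl ring, attached through one of its carbon atoms, in the cyclobutyl member. On both sides of each reaction the group stands on C1, the atom shared by C9-C1 and C1-C4. C1 has no bond to sulfur; it is the neighbour of C4, one of the two carbon atoms bonded to S7 on the left-hand side.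

Structures are not part of the comparison: reactants and products are the gas-phase ones in both media; only the medium changes; the reaction energies stay electronic and at B3LYP-D3(BJ)/def2-SVP; either member's reaction energy is a difference between the separate, relaxed molecules of the two sides: right-hand side less left-hand side; which member has the lower, that is the more negative, reaction energy is said only for differences above 1.0 kcal/mol. In the gas phase the reaction energy of the bromo member is 6.3 kcal/mol and that of the cyclobutyl member 10.0 kcal/mol: the bromo member is lower in reaction energy by 3.7 kcal/mol. Taken in a conductor-like polarizable continuum model of toluene, the reaction energy is 7.7 kcal/mol in the bromo member's case and 11.8 kcal/mol in the cyclobutyl member's; the bromo member's reaction energy is the lower of the two, by 4.1 kcal/mol. The cyclobutyl member's reaction energy less the bromo member's equals the energy of an exchange on paper, in which the cyclobutyl member's reaction runs forwards and the bromo member's backwards. The step from the gas phase to the conductor-like model of toluene changes the reaction energy of the bromo member by +1.4 kcal/mol and that of the cyclobutyl member by +1.8 kcal/mol; the difference reads +3.7 kcal/mol in the gas phase and +4.1 kcal/mol in the conductor-like model of toluene and so changes by 0.4 kcal/mol. In this class, where 365 pairs of 285 reactions are counted, the median sizes are 1.7 kcal/mol for the shift of a reaction energy and 0.2 kcal/mol for the change of a difference; in eight pairs out of ten the change stays at 0.5 kcal/mol or less; a lower member is named in the gas phase in 269 pairs; in the conductor-like model of toluene that member stays lower in 262, gives way in none, and the call is too close in 7; this pair is part of that count. Looking ahead to the next pair of this class, take the difference as it stands in the gas phase and use that value in the conductor-like model of toluene: eight pairs out of ten stay within 0.5 kcal/mol; of the 269 ranked pairs the ranking survives in 262; one reaction energy alone shifts by 1.7 kcal/mol in the median, at least double the 0.2 kcal/mol of a difference; what is measured is the change of medium, not the error of the continuum model. This pair's own difference changes by 0.4 kcal/mol between the two settings, within the rule's 0.5 kcal/mol; and the bromo member keeps the lower reaction energy from the gas phase to the conductor-like model of toluene.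

How often such an estimate holds was counted on some computed cases of the class; for further cases it may hold less often.

B3LYP-D3(BJ)/def2-SVP puts the gas-phase reaction energies too low: on the same geometries ωB97M-V/def2-TZVP gives +15.2 kcal/mol for the bromo member and +18.8 kcal/mol for the cyclobutyl member.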